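Student: For this carboxylate anion and its reaction, where on the path does the transition state lie, and how high does it stand?

Tutor: Let us begin with the groups in the drawing, and take our time over them: `O=[N+]([O-])c1ccc[c:8]2c1[c:9]([C:7](=[O:6])[O-:1])[n:5][o:10]2>>[O:6]=[C:7]=[O:1].O=[N+]([O-])c1ccc[c:8]([O-:10])c1[C:9]#[N:5]`. On the left, C9 carries the carboxylate group, whose carbon C7 bears O1 and O6, with the negative charge drawn on O1. C9 is also bonded to N5, N5 to O10, and O10 to C8 of the benzene ring. A nitro group sits on that benzene ring, and the ring carbon between the nitro-bearing carbon and C8 holds C9, which completes a second ring. That second ring has five members and shares an edge with the benzene ring.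

On the right stand two species. One is carbon dioxide, made of C7 with O1 and O6. The other keeps the benzene ring and the nitro group; C9 and N5 now make up a cyano group, and O10 sits on C8 with the negative charge. Comparing the two sides, two bonds are drawn as breaking: C7-C9 and N5-O10.

The step drawn here, read from left to right, is a Kemp decarboxylation, in which a 1,2-benzisoxazole-3-carboxylate loses carbon dioxide in one step as the N-O bond breaks.

For the numbers to come, two conventions are needed. What follows is electronic energy at B3LYP-D3(BJ)/ma-def2-SVP (with p functions on hydrogen) in a conductor-like polarizable continuum model of acetonitrile wherever nothing else is named, with each barrier counted from the minimum at the reactant end of the path; the geometries were optimised in that medium too. Bond orders are Wiberg bond orders in the IAO basis.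

Along the path the bonds change in one stage. Keep your eyes on the pair C7 and C9 and the pair N5 and O10 as we walk the path from the reactant end. In the calculation, at 26% of the stretch of the path in which the bonds change the electronic energy at B3LYP-D3(BJ)/ma-def2-SVP (with p functions on hydrogen) in a conductor-like polarizable continuum model of acetonitrile is 15.1 kcal/mol above the minimum at the reactant end of the path, with C7-C9 at 1.69 Å (bond order 0.72), N5-O10 at 1.77 Å (0.73).

Where does the transition state lie? The transition state lies at 50% of the stretch of the path in which the bonds change.

How much of their change in bond order have C7-C9 and N5-O10 made at that point? The two breaking bonds have made 55% of their change in bond order at the transition state, on average: by that measure (under 40% early, over 60% late) it is central; where it lies on the way, in per cent of the stretch, is another measure.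

How high does the transition state stand? The calculation finds a barrier in electronic energy above the minimum at the reactant end of the path at B3LYP-D3(BJ)/ma-def2-SVP (with p functions on hydrogen) in a conductor-like polarizable continuum model of acetonitrile that comes to 20.5 kcal/mol. Right beside it stands a barrier in electronic energy above the minimum at the reactant end of the path at ωB97M-V/def2-TZVP//B3LYP-D3(BJ)/ma-def2-SVP (with p functions on hydrogen) in a conductor-like polarizable continuum model of acetonitrile that comes to 26.4 kcal/mol.

Now look again at C7 and C9, and at N5 and O10. On the other side of the saddle point, at 74% of the stretch of the path in which the bonds change the electronic energy at B3LYP-D3(BJ)/ma-def2-SVP (with p functions on hydrogen) in a conductor-like polarizable continuum model of acetonitrile is 14.5 kcal/mol above the minimum at the reactant end of the path, with C7-C9 at 2.10 Å (bond order 0.19), N5-O10 at 2.20 Å (0.17). The point at 74% of that stretch is not the path's end: its energy stands 42.0 kcal/mol above the minimum at the product end of the path. The step has a reaction energy of -27.5 kcal/mol in electronic energy between the minima at the two ends of the path at B3LYP-D3(BJ)/ma-def2-SVP (with p functions on hydrogen) in a conductor-like polarizable continuum model of acetonitrile.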